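The bonds to be made and broken, by their atom labels, come from this reaction as drawn: `Cl[C:3]1=[CH:9][CH:4]=[CH:13][CH2:10][CH2:7]1.CN1C(=O)[CH:11]=[CH:12]C1=O>>Cl[c:3]1[cH:9][cH:4][cH:13][cH:10][cH:7]1.CN1C(=O)[CH2:11][CH2:12]C1=O`. As drawn, from left to right, this step is a transfer of two hydrogens from a dihydroarene to an alkene, drawn as one step. H10-C11 and H7-C12 have to be made; H10-C10 and C7-H7 have to be broken. The molecule on the left is a six-membered carbon ring with chlorine on C3. As drawn, that ring holds two double bonds, C3-C9 and C4-C13, joined by the single bond C9-C4. C10 and C7 are its two methylene carbons, bonded to each other. C10 carries H10 and stands next to C13; C7 carries H7 and stands next to C3, the carbon with the chlorine. C9, C4 and C13 each bear one hydrogen that stays in place. The other molecule is a five-membered imide ring: a nitrogen with a methyl group, a carbonyl carbon on each side of that nitrogen, and C11 and C12 closing the ring between the two carbonyl carbons. C11 and C12 are joined by a double bond, and each bears one hydrogen. The carbon-chlorine bond and the nitrogen-methyl bond stay as drawn on both sides of the arrow. In the ring with the chlorine, C10-C7, C10-C13, C7-C3 and C9-C4, all single as drawn, gain double-bond character, and C3-C9 and C4-C13 become bonds of the new benzene ring. C11-C12 drops to a single bond. The products are chlorobenzene, with one hydrogen each on C10 and C7, and a succinimide, with H10 new on C11 and H7 new on C12. Geometries from B3LYP-D3(BJ)/def2-SVP; on them electronic energies in the gas phase, barriers from the separated molecules. From B3LYP/def2-SVP to B3LYP-D3(BJ)/def2-SVP this step's barrier goes from 26.9 kcal/mol to 15.8 kcal/mol: by -11.1 kcal/mol. In its class, 32 steps computed alike, the same change comes to -8.2 kcal/mol in the median and to between -10.6 kcal/mol and -5.3 kcal/mol in eight of ten: this step lies under the lower end of that span. The barrier at B3LYP/def2-SVP with the class's median added came within 2.9 kcal/mol of the barrier at B3LYP-D3(BJ)/def2-SVP in eight of ten or more of these steps: allow for as much on a next step of the class. For this step the sum is 18.7 kcal/mol and the barrier at B3LYP-D3(BJ)/def2-SVP 15.8 kcal/mol: 2.9 kcal/mol apart, within the allowance; that allowance is the span's longer side: a step can lie beyond the nearer end of the span and within the allowance; without the median added the miss is 11.1 kcal/mol; this step is itself among the 32 steps counted. B3LYP-D3(BJ)/def2-SVP puts this step's barrier too low: on the same geometries ωB97M-V/def2-TZVP gives 27.5 kcal/mol.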